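`C/[C:8](N)=[CH:6]/C[N:5]=[C:4]=O`

An amino group and a methyl group sit on C8, and one hydrogen and a methylene group sit on C6, in the step `C/[C:8](N)=[CH:6]/C[N:5]=[C:4]=O>>C[C@@:8]1(N)[C:4](=O)[N:5]2C[C@@H:6]21`. The class of this step gathers steps that start from one molecule, drawn from a public data set and recomputed alike, in each of which, as here, a carbon-carbon bond forms, a carbon-nitrogen bond forms, a carbon-carbon double bond becomes a single bond and a carbon-nitrogen double bond becomes a single bond. Membership goes by the changing bonds and by which of them share an atom, not by what else the molecule bears; the largest member has 9 non-hydrogen atoms. The reactant is one open chain: a carbon-carbon double bond, C8-C6, and an isocyanate group, in which C4 is double-bonded to both N5 and oxygen, are linked through a single methylene group that joins C6 to N5. C8-C4 forms, a new bond from the alkene carbon that bears the amino group to the isocyanate carbon. C6-N5 forms in the same step, a new bond from the other alkene carbon to the isocyanate nitrogen. C8-C6 drops to a single bond, and N5-C4 drops to a single bond. The product, `C[C@@:8]1(N)[C:4](=O)[N:5]2C[C@@H:6]21`, has two new rings that share the C6-N5 bond: a four-membered ring of C8, C4, N5 and C6, and a three-membered ring of C6, N5 and the methylene carbon. C4 is now an amide carbonyl carbon between C8 and N5, and N5 is bonded to three carbons. C8 now bears the methyl group, the amino group, C4 and C6, and both C8 and C6 are drawn as stereocentres. Gas phase, electronic energies, barriers from the minimum at the reactant end of the path; the geometries come from B3LYP-D3(BJ)/def2-SVP. The barrier of this step: 63.8 kcal/mol at B3LYP/def2-SVP; 62.7 kcal/mol at B3LYP-D3(BJ)/def2-SVP; the move, -1.1 kcal/mol. The 91 steps of its class computed alike show -0.4 kcal/mol in the median for that change, eight of ten between -1.6 kcal/mol and +0.5 kcal/mol: this step lies inside that span. A small median move, -0.4 kcal/mol: the allowance is what to mind; what carries over to a next step computed alike is the barrier at B3LYP/def2-SVP plus the class's median, with an allowance of 1.2 kcal/mol, as an estimate of the barrier at B3LYP-D3(BJ)/def2-SVP: eight of ten or more of the counted steps lay inside. This step's own barriers, 63.8 kcal/mol at B3LYP/def2-SVP and 62.7 kcal/mol at B3LYP-D3(BJ)/def2-SVP, differ by 1.1 kcal/mol; with the median added the sum reads 63.4 kcal/mol and misses by 0.7 kcal/mol: within the allowance. This step is one of the 91 steps counted.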